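Notes to self: one saddle point, several correct numbers for its barrier. Start with the drawing, `c1csc([C:6]#[N+:8][O-:5])c1.CO[C:4]#[C:9]C>>CO[c:4]1[c:6](-c2cccs2)[n:8][o:5][c:9]1C`. In the nitrile oxide, C6 carries the thiophene ring, attached through the ring carbon next to sulfur, and C6 is triply bonded to N8, which holds O5. In the alkyne, C4 carries the methoxy group through its oxygen, and C9 carries a methyl group.

As drawn, from left to right, this step is a 1,3-dipolar cycloaddition of a nitrile oxide to an alkyne.

C6-C4 forms and O5-C9 forms, so two new bonds join the molecules, and the reacting atoms C4, C6, N8, O5 and C9 make a ring of five atoms at the transition state. The drawn triple bonds C6-N8 and C4-C9 both end up inside that ring. Three things are open. How high does the saddle point stand above the two separated molecules? How much does that height move when only the method changes on fixed structures? What does a continuum medium do to it, and where does the path end?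

What follows is electronic energy at ωB97M-V/def2-TZVP on geometries from B3LYP-D3(BJ)/def2-SVP in the gas phase, with each barrier counted from the separated molecules, wherever nothing else is named. The step faces a barrier that comes to 16.1 kcal/mol in electronic energy above the separated molecules at ωB97M-V/def2-TZVP//B3LYP-D3(BJ)/def2-SVP in the gas phase.

Now hold the structures fixed and change only the method. Level after level on the same structures (the saddle point and the minima on both sides, from B3LYP-D3(BJ)/def2-SVP), the barrier in electronic energy above the separated molecules in the gas phase reads 12.0 kcal/mol at B3LYP-D3(BJ)/def2-SVP, 14.8 kcal/mol at B3LYP-D3(BJ)/def2-TZVP, 16.5 kcal/mol at ωB97X-D/def2-SVP, 19.5 kcal/mol at ωB97X-D/def2-TZVP and 16.1 kcal/mol at ωB97M-V/def2-TZVP. Each comparison below starts from the level that supplied the geometries, and each one is a separate pair of levels. Going from B3LYP-D3(BJ)/def2-SVP to B3LYP-D3(BJ)/def2-TZVP//B3LYP-D3(BJ)/def2-SVP, in electronic energy in the gas phase, raises the barrier, counted from the separated molecules, by 2.8 kcal/mol. In the next pair, going from B3LYP-D3(BJ)/def2-SVP to ωB97X-D/def2-SVP//B3LYP-D3(BJ)/def2-SVP, in electronic energy in the gas phase, raises the barrier, counted from the separated molecules, by 4.5 kcal/mol. In the last pair, going from B3LYP-D3(BJ)/def2-SVP to ωB97X-D/def2-TZVP//B3LYP-D3(BJ)/def2-SVP, in electronic energy in the gas phase, raises the barrier, counted from the separated molecules, by 7.5 kcal/mol.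

A continuum medium comes in last, on the level of the geometries, with two solvents and two models for each. Going from the gas phase to a conductor-like polarizable continuum model of acetonitrile at B3LYP-D3(BJ)/def2-SVP, in electronic energy, raises the barrier, counted from the separated molecules, by 2.1 kcal/mol. With the second model of that solvent, going from the gas phase to the SMD (solvation model based on density) continuum model of acetonitrile at B3LYP-D3(BJ)/def2-SVP, in electronic energy, raises the barrier, counted from the separated molecules, by 2.2 kcal/mol. For the other solvent, going from the gas phase to a conductor-like polarizable continuum model of toluene at B3LYP-D3(BJ)/def2-SVP, in electronic energy, raises the barrier, counted from the separated molecules, by 1.2 kcal/mol. In the same solvent, going from the gas phase to the SMD (solvation model based on density) continuum model of toluene at B3LYP-D3(BJ)/def2-SVP, in electronic energy, raises the barrier, counted from the separated molecules, by 1.9 kcal/mol.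

Last question: where the path ends. The drawn product is a five-membered ring with N8 bonded to O5, the methoxy group on C4, the thiophene ring on C6 and the methyl group on C9. The step has a reaction energy that comes to -75.4 kcal/mol in electronic energy between the minima at the two ends of the path at B3LYP-D3(BJ)/def2-SVP in the gas phase. The path has a reaction energy that comes to -82.3 kcal/mol in electronic energy between the minima at the two ends of the path at ωB97M-V/def2-TZVP//B3LYP-D3(BJ)/def2-SVP in the gas phase.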